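Take the drawing and ask what stands on the reacting atoms: `C/[N+:9]([CH2-:10])=[CH:8]/[C:6](C)=[O:3].CO[C:2]#[C:1]C>>CO[C:2]1=[C:1](C)[CH2:10][N:9](C)[C@@H:8]1[C:6](C)=[O:3]`. As drawn, from left to right, this step is a 1,3-dipolar cycloaddition of an azomethine ylide to an alkyne. What do you find on the ylide `[CH2-:10]/[N+:9](C)=[CH:8]\[C:6](C)=[O:3]`? C10 is a methylene end with the formal negative charge, and it is bonded to N9, which has the formal positive charge and a methyl group. N9 is double-bonded to C8, and C8 has one hydrogen and an acetyl group, whose carbonyl carbon is C6 and whose oxygen is O3. And what do you find on the alkyne `C[C:1]#[C:2]OC`? C2 has a methoxy group, C1 has a methyl group, and C2-C1 is the triple bond between them. Which bonds must form? C8-C2 forms at the methoxy-bearing carbon, and C10-C1 forms at the methyl-bearing carbon. What does that give you? The product `CO[C:2]1=[C:1](C)[CH2:10][N:9](C)[C@@H:8]1[C:6](C)=[O:3]` has a five-membered ring of C2, C1, C10, N9 and C8, with C2-C1 drawn as a double bond. N9 there has three single bonds and no formal charge, and C8 is a stereocentre. The geometries are those optimised in the gas phase, and a solvent model enters by single-point energies on them; the level is B3LYP-D3(BJ)/def2-SVP throughout, and the kind of energy is electronic; as its zero a barrier has the separated molecules. This step has a barrier of 3.7 kcal/mol in the gas phase and one of 7.0 kcal/mol in a conductor-like polarizable continuum model of acetonitrile; that makes a shift of +3.3 kcal/mol. Across the 208 steps counted in this class, this change of medium moves the barrier by +2.6 kcal/mol in the median; +1.9 kcal/mol to +3.3 kcal/mol covers eight of ten steps; this step, itself not counted, lies at the upper edge of that span. For a further step that belongs to this class, to get the barrier in the conductor-like model of acetonitrile, add 2.6 kcal/mol to the one in the gas phase; the margin that goes with the estimate is 0.7 kcal/mol, the farthest that the span runs from its median; such a margin leaves the continuum model's own error aside. On the present step 3.7 kcal/mol plus 2.6 kcal/mol comes out at 6.3 kcal/mol; in the conductor-like model of acetonitrile the calculation finds 7.0 kcal/mol, and that leaves 0.7 kcal/mol, inside the margin; had nothing been added, 3.3 kcal/mol would lie between the two.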